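In `N[CH:8]1[C:3](=O)[O:7][CH2:5]1` the amino group sits on C8, a ring carbon that is bonded on one side to the carbonyl carbon C3 and on the other to the methylene carbon C5. The ring oxygen O7 links C3 and C5, and C3 carries its carbonyl oxygen outside the ring. As drawn, the molecule is a ring of four atoms.

The products are `[CH2:5]=[CH:8]N` and `O=[C:3]=[O:7]`. To get there, C8-C3 breaks and C5-O7 breaks. What stays joined is the pair C8 and C5 on one side and the pair C3 and O7 on the other. C8-C5 rises to a double bond, with the amino group still on C8. C3-O7 rises to a double bond as well, and C3 ends up with two doubly bonded oxygens. At the saddle point the reacting atoms form a ring of four atoms.

For somebody who wants to use a computed barrier, two questions are open. How high is the climb to this saddle point? And how much does the number move when the same structures are given to another level? Before any energy, the convention: the level is B3LYP-D3(BJ)/def2-SVP in the gas phase and the energies are given in electronic energy, unless something else is named; a barrier is counted from the minimum at the reactant end of the path. The other two levels are single points on the saddle point and the minima found there.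

The shifts come ahead of the barriers. For the step from the level of the geometry, in electronic energy in the gas phase, the change from B3LYP-D3(BJ)/def2-SVP to M06-2X/def2-TZVP//B3LYP-D3(BJ)/def2-SVP raises the barrier, counted from the minimum at the reactant end of the path, by 5.6 kcal/mol. Going to the third level instead, in electronic energy in the gas phase, the change from B3LYP-D3(BJ)/def2-SVP to ωB97M-V/def2-TZVP//B3LYP-D3(BJ)/def2-SVP raises the barrier, counted from the minimum at the reactant end of the path, by 4.3 kcal/mol.

Now the barriers themselves, in the same order of levels. For the opening of the ring, the barrier in electronic energy above the minimum at the reactant end of the path in the gas phase, always with the saddle point and the minima on both sides as optimised at B3LYP-D3(BJ)/def2-SVP, comes to 41.1 kcal/mol at B3LYP-D3(BJ)/def2-SVP, 46.7 kcal/mol at M06-2X/def2-TZVP and 45.4 kcal/mol at ωB97M-V/def2-TZVP.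

What about the energy between the two ends of the path? With the geometry's own level the calculation finds a reaction energy of -21.9 kcal/mol in electronic energy between the minima at the two ends of the path at B3LYP-D3(BJ)/def2-SVP in the gas phase. The next single points yield a reaction energy of -20.1 kcal/mol in electronic energy between the minima at the two ends of the path at M06-2X/def2-TZVP//B3LYP-D3(BJ)/def2-SVP in the gas phase. The third set comes out as a reaction energy of -18.8 kcal/mol in electronic energy between the minima at the two ends of the path at ωB97M-V/def2-TZVP//B3LYP-D3(BJ)/def2-SVP in the gas phase.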